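Which bonds are made and broken, and between which labelled atoms, in the step `COC(=O)[C:10]1=[C:8](Oc2ccccc2)[O:5][C:4](=[O:6])[C:2]1=[O:3]>>COC(=O)[C:10]([C:8](Oc1ccccc1)=[O:5])=[C:2]=[O:3].[C-:4]#[O+:6]`? Two bonds have to break, O5-C4 and C4-C2, and every pair of atoms bonded on the product side is already bonded in the reactant. As drawn, from left to right, this step is a loss of carbon monoxide from a furan-2,3-dione to an alpha-oxoketene.

The reactant `COC(=O)[C:10]1=[C:8](Oc2ccccc2)[O:5][C:4](=[O:6])[C:2]1=[O:3]` is a five-membered ring of four carbons and one oxygen, with C10, C8, O5, C4 and C2 in that order around it. C4 is a carbonyl carbon bearing O6 and bonded to the ring oxygen O5. C2 is a ketone carbon bearing O3. C10 and C8 share the double bond of the ring. C10 carries a methyl ester group, and C8 carries a phenoxy group next to O5.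

C4 and O6 stand apart on the product side as `[C-:4]#[O+:6]`, carbon monoxide, with a formal negative charge on C4 and a formal positive charge on O6. C4-O6 is drawn double in the reactant and triple in carbon monoxide. The other product, `COC(=O)[C:10](=[C:2]=[O:3])[C:8](=[O:5])Oc1ccccc1`, is an open chain. C10-C8 drops to a single bond. C2-C10 rises to a double bond. O5-C8 rises to a double bond, which makes O5 a carbonyl oxygen and turns C8, with its phenoxy group, into a phenyl ester group on C10. C10 now bears two ester groups and its double bond to C2. C2 is the central carbon of the ketene unit, doubly bonded to both C10 and O3.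

Both levels are run on one set of geometries, from B3LYP-D3(BJ)/def2-SVP; the energies are electronic, in the gas phase; each reaction energy is taken between the separate, relaxed molecules of the two sides. For this step the calculation gives a reaction energy of 8.4 kcal/mol at B3LYP-D3(BJ)/def2-SVP and of 3.0 kcal/mol at B3LYP-D3(BJ)/def2-TZVP: a shift of -5.4 kcal/mol. In this class, with 350 steps counted, the median shift is -6.6 kcal/mol, with eight of ten between -7.7 kcal/mol and -6.1 kcal/mol; among those counted, this step lies over that span. As to a further step of the class, the estimate of the reaction energy at B3LYP-D3(BJ)/def2-TZVP is the value at B3LYP-D3(BJ)/def2-SVP less 6.6 kcal/mol, give or take 1.1 kcal/mol, as far as that span reaches from the median; such a margin covers the move from one level to the other and says nothing of the error left at the second. This step by the rule: 8.4 kcal/mol less 6.6 kcal/mol comes to 1.8 kcal/mol, where B3LYP-D3(BJ)/def2-TZVP gives 3.0 kcal/mol; 1.2 kcal/mol apart, outside the margin.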